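The forecaster could see the structures, the bonds that change, the level and the medium. It could see no number of the calculation. I start from the same place. Here is the step as drawn: `CS[C:6]1=[C:2](C)[C@@:7]2(C(F)(F)F)[C:3](=O)[O:5][C@@H:4]1[CH:1]=[CH:10]2>>O=[C:3]=[O:5].CS[c:6]1[cH:4][cH:1][cH:10][c:7](C(F)(F)F)[c:2]1C`. As drawn, from left to right, this step is a retro-Diels-Alder loss of carbon dioxide from the bicyclic adduct of a 2-pyrone and an alkyne.

I read the drawing atom by atom. C7 carries the trifluoromethyl group and is bonded to C2, C10 and the carbonyl carbon C3. C3 is bonded to O5, and O5 to C4. C4 carries one hydrogen and is bonded to C1 and C6. C6 carries the methylthio group. C2 carries a methyl group. So a bridge of C3 and O5 spans C7 and C4. Two bonds break: C7-C3 and C4-O5. The bridge leaves with its carbonyl oxygen as carbon dioxide. The other six carbons, C1, C2, C4, C6, C7 and C10, make a benzene ring.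

Now I follow the forecaster. The forecaster expected a strongly exergonic step. It reasoned that the new ring and a free small molecule would supply that driving force. It concluded that the transition state should be early.

Next, the two breaking bonds. The forecaster reasoned that stretching C4-O5 would put positive character on C4. It mistakenly expected the sulfur lone pair of the methylthio group on C6 to stabilise that character; C6 is the middle carbon of an allyl unit, so that lone pair cannot donate to C4 by resonance. It reasoned, probably mistakenly, that stretching C7-C3 would put cationic character on C7; in the usual picture of a decarboxylation, C7 keeps that bond's electrons. On this premise it judged that site unfavourable next to the trifluoromethyl group. The forecaster concluded that C4-O5 should stretch considerably more than C7-C3. It guessed a length for each bond, with C4-O5 the longer.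

Then the barrier. The forecaster thought that formation of the ring would lower the barrier. It expected the methylthio group to lower it a little further. It guessed one value for the barrier from these points.

Now I turn to the calculation. Unless something else is named, an energy here is a free energy (harmonic, 1 atm) at PBE0-D3(BJ)/def2-SVP on geometries from B3LYP-D3(BJ)/def2-SVP in the gas phase, and a barrier is counted from the minimum at the reactant end of the path. I take the two ends of the path. The step comes with a -50.4 kcal/mol reaction energy in free energy (harmonic, 1 atm) between the minima at the two ends of the path at PBE0-D3(BJ)/def2-SVP//B3LYP-D3(BJ)/def2-SVP in the gas phase. How high is the pass between them? The calculation gives a barrier of 17.0 kcal/mol in free energy (harmonic, 1 atm) above the minimum at the reactant end of the path at PBE0-D3(BJ)/def2-SVP//B3LYP-D3(BJ)/def2-SVP in the gas phase. The blind forecast of 25.0 kcal/mol for the barrier in free energy (harmonic, 1 atm) above the minimum at the reactant end of the path at PBE0-D3(BJ)/def2-SVP//B3LYP-D3(BJ)/def2-SVP in the gas phase came out 8.0 kcal/mol too high.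

I move to the shape of the path. The path runs in one stage. The saddle point on it has a single imaginary frequency of 585i cm-1. C7-C3 makes up 47% of the stretching of the two breaking bonds in the imaginary mode, and C4-O5 makes up 53% of the stretching of the two breaking bonds in the imaginary mode.

The carbon-carbon bond is my next stop. It runs from a C7-C3 distance of 1.56 Å at the reactant end of the path to a C7-C3 distance of 1.80 Å at the transition state. The forecast of 1.95 Å for C7-C3 came out 0.15 Å too long, which counts as a hit.

I go on to the carbon-oxygen bond. It runs from a C4-O5 distance of 1.46 Å at the reactant end of the path to a C4-O5 distance of 1.92 Å at the transition state. The forecast of 2.15 Å for C4-O5 came out 0.23 Å too long.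

Now the bond orders. By bond order is meant the Wiberg bond order in the IAO basis, by charge the IAO charge, at B3LYP-D3(BJ)/def2-SVP. Around C4, the ring shows a bond order of 1.16 for C1-C4 at the transition state and a bond order of 1.15 for C4-C6. Around C7, it shows a bond order of 1.09 for C7-C10 and a bond order of 1.06 for C7-C2. The two double bonds of the ring as drawn stand at a bond order of 1.72 for C10-C1 and a bond order of 1.61 for C2-C6. The leaving bridge shows a bond order of 1.43 for O5-C3.

I come back to the breaking bonds. The bond order of C7-C3 at the transition state, 0.60, is larger than that of C4-O5, 0.44. C7-C3 has made 32% of its change in bond order at the transition state, and C4-O5 has made 50% of its change in bond order. C4-O5 is further along than C7-C3 at the transition state. The two breaking bonds have made 41% of their change in bond order on average at the transition state.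

Where on the path does the saddle point stand? The blind forecast that the transition state would be early does not hold: the transition state is central.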